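The ring of reacting atoms at the saddle point of `Cl[C:8]1=[CH:5][CH:7]=[CH:3]CC1.O=C[C:6]#[C:2]c1ccccc1>>O=C[C:6]1=[C:2](c2ccccc2)[C@:8]2(Cl)CC[C@H:3]1[CH:7]=[CH:5]2` has six atoms: C8, C5, C7, C3, C6 and C2. Two molecules stand on the left. In `Cl[C:8]1=[CH:5][CH:7]=[CH:3]CC1`, chlorine stands on C8, C8 is doubly bonded to C5, C5 is singly bonded to C7, and C7 is doubly bonded to C3; two methylene groups link C3 back to C8 and complete a six-membered ring. In `O=C[C:6]#[C:2]c1ccccc1`, C6 and C2 share a triple bond, with a formyl group on C6 and a phenyl group on C2. Reading across to the product, C8-C2 forms and C3-C6 forms: two new bonds between the molecules. C5-C7 rises to a double bond, while C8-C5 and C7-C3 drop to single bonds. C2-C6, drawn triple on the left, is drawn double on the right. The product carries chlorine on C8, the phenyl group on C2 and the formyl group on C6. The step drawn here, read from left to right, is a Diels-Alder reaction with an alkyne as the dienophile. Turning an acyl group about its bond to the alkyne carbon can give more than one saddle point, and only one of them is given here, so its barrier is not shown to be the lowest; a check of eight reactions of amide, aldehyde, trifluoromethyl ketone and diester alkynes (b3lyp-d3bj with def2-svp, up to five starts each) found two to four, the two lowest about the same in height on six, close on two.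

The saddle point and the minima on both sides were optimised at B3LYP-D3(BJ)/def2-SVP, and every other level below is a single point on those geometries. How high is the barrier at the level of the optimisation? What does each single-point level give for this one saddle point, and how far does each number stand from the optimisation level's number? What follows is electronic energy at B3LYP-D3(BJ)/def2-SVP in the gas phase, with each barrier counted from the separated molecules, wherever nothing else is named. The level of the optimisation yields a barrier of 9.7 kcal/mol in electronic energy above the separated molecules at B3LYP-D3(BJ)/def2-SVP in the gas phase. One single point delivers a barrier of 18.7 kcal/mol in electronic energy above the separated molecules at M06-2X/def2-TZVP//B3LYP-D3(BJ)/def2-SVP in the gas phase. The other returns a barrier of 20.6 kcal/mol in electronic energy above the separated molecules at ωB97X-D/def2-TZVP//B3LYP-D3(BJ)/def2-SVP in the gas phase.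

The two sides of the drawn step can be set against each other as well. Between reactants and product, the level of the optimisation yields a reaction energy that comes to -52.6 kcal/mol in electronic energy between the separate, relaxed molecules of the two sides at B3LYP-D3(BJ)/def2-SVP in the gas phase. The first single point gives a reaction energy that comes to -48.0 kcal/mol in electronic energy between the separate, relaxed molecules of the two sides at M06-2X/def2-TZVP//B3LYP-D3(BJ)/def2-SVP in the gas phase. The second gives a reaction energy that comes to -49.9 kcal/mol in electronic energy between the separate, relaxed molecules of the two sides at ωB97X-D/def2-TZVP//B3LYP-D3(BJ)/def2-SVP in the gas phase.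

The shifts of the barrier against the level of the optimisation come next, in the same order of levels. Going from B3LYP-D3(BJ)/def2-SVP to M06-2X/def2-TZVP//B3LYP-D3(BJ)/def2-SVP, in electronic energy in the gas phase, raises the barrier, counted from the separated molecules, by 9.0 kcal/mol. Going from B3LYP-D3(BJ)/def2-SVP to ωB97X-D/def2-TZVP//B3LYP-D3(BJ)/def2-SVP, in electronic energy in the gas phase, raises the barrier, counted from the separated molecules, by 10.9 kcal/mol.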